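`[N-:9]=[N+:1]=[O:2].CCC/[CH:7]=[CH:5]/C`

Five atoms make the ring to keep in view: N9, N1 and O2 from `[N-:9]=[N+:1]=[O:2]`, C5 and C7 from `CCC/[CH:7]=[CH:5]/C`. Written out for the propyl member, the step is `[N-:9]=[N+:1]=[O:2].CCC/[CH:7]=[CH:5]/C>>CCC[C@@H:7]1[N:9]=[N:1][O:2][C@H:5]1C`. Reading the drawing: two bonds form, O2-C5 and N9-C7, and they join the two ends of the three-atom molecule to the two carbons of the double bond. C5-C7 drops to a single bond. O2-N1 drops to a single bond. The new ring runs C5, O2, N1, N9, C7 and back to C5, with a double bond drawn between N1 and N9.

Both members share all of that, and C5 carries a methyl group in each. What differs sits on C7: a propyl group in one member, a cyanomethyl group in the other, `C/[CH:5]=[CH:7]/CC#N`. C7 is one of the two carbons that take on a new bond, and the changed group is attached directly to it. In the cyanomethyl group a methylene stands between C7 and the cyano group, placing the cyano group one carbon away from the reacting atom.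

Open questions for myself. How high is the barrier for each member? Does swapping the group on C7 touch N9-C7, the bond on that very atom, and leave O2-C5 alone, or does it reach both? Where does each member end up once the ring is closed?

Barrier to begin with. The setting, unless another is named: electronic energy, ωB97M-V/def2-TZVP//B3LYP-D3(BJ)/def2-SVP, the gas phase, with a barrier measured from the separated molecules. Across the pair, from the cyanomethyl member to the propyl member the barrier in electronic energy above the separated molecules at ωB97M-V/def2-TZVP//B3LYP-D3(BJ)/def2-SVP in the gas phase goes down by 1.1 kcal/mol, from 29.3 kcal/mol to 28.2 kcal/mol.

Now to each member's transition state. The bond orders are of Wiberg's kind, in the IAO basis, at B3LYP-D3(BJ)/def2-SVP. The bond to ask about now is N9-C7, with the changed group on its carbon. Then O2-C5, one atom over, on the carbon with the methyl group. How far has each bond come in each member, and how evenly do the two run? The two members are about the same in the mean share of their change in bond order that the two forming bonds have made, the share of its change in bond order that O2-C5 has made, the share of its change in bond order that N9-C7 has made and the synchronicity, all at the transition state.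

That leaves the end of the step. The propyl member ends as `CCC[C@@H]1N=NO[C@H]1C`, the cyanomethyl member as `C[C@@H]1ON=N[C@H]1CC#N`, with the same ring in each. For these two products, in the calculation, the reaction energy in electronic energy between the separate, relaxed molecules of the two sides at ωB97M-V/def2-TZVP//B3LYP-D3(BJ)/def2-SVP in the gas phase for the propyl member, -14.3 kcal/mol, is lower than that for the cyanomethyl member, -12.6 kcal/mol.

And the barriers with the method that produced the geometries? The barrier in electronic energy above the separated molecules at B3LYP-D3(BJ)/def2-SVP in the gas phase for the cyanomethyl member, 23.8 kcal/mol, is higher than that for the propyl member, 22.7 kcal/mol.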